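`O=c1o[cH:2][cH:1][cH:7][cH:4]1.C1CC1[CH:5]=[CH2:9]>>O=C1O[C@@H:2]2[CH:1]=[CH:7][C@H:4]1[C@@H:5](C1CC1)[CH2:9]2`

`O=c1o[cH:2][cH:1][cH:7][cH:4]1.CC(=O)N(C)[CH:5]=[CH2:9]>>CC(=O)N(C)[C@@H:5]1[C@H:4]2C(=O)O[C@H:2]([CH:1]=[CH:7]2)[CH2:9]1`

As drawn, from left to right, either reaction is a Diels-Alder reaction of a 2-pyrone with an alkene.

The cyclopropyl member and the acetyl(methyl)amino member share the same diene, the pyrone. This molecule is a six-membered ring of five carbons and one oxygen, and a carbonyl carbon stands beside the ring oxygen. Its diene unit runs through C2, C1, C7 and C4, with C2 bonded to the ring oxygen and C4 to the carbonyl carbon. Each alkene partner has a double bond C5-C9, and C9 is a methylene end. In both members, two bonds form, C4-C5 and C2-C9, and no bond breaks as drawn. C5-C9, C4-C7 and C1-C2 each drop to a single bond, while C7-C1 rises to a double bond. The one change lies on C5, an atom that gains a bond: the cyclopropyl member carries a cyclopropyl ring there, and the acetyl(methyl)amino member carries a nitrogen bearing a methyl group and an acetyl group. Each product is a bridged bicyclic lactone with bridgeheads C2 and C4. Three two-atom bridges join them: C1 and C7, the ring oxygen and the carbonyl carbon, and C9 and C5, which bears the varied group.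

The energies at both levels rest on the geometries optimised at B3LYP-D3(BJ)/def2-SVP; the zero of both barriers is the separated molecules; no lower barrier is named where the two lie within 1.0 kcal/mol; all barriers here are electronic energies in the gas phase.

At M06-2X/def2-TZVP one finds a barrier of 20.1 kcal/mol for the cyclopropyl member and of 21.8 kcal/mol for the acetyl(methyl)amino member; between the two lies a gap of 1.7 kcal/mol, the cyclopropyl member being the lower.

The barriers at ωB97M-V/def2-TZVP are 20.4 kcal/mol for the cyclopropyl member and 22.0 kcal/mol for the acetyl(methyl)amino member; the cyclopropyl member's is the lower by 1.6 kcal/mol.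

From M06-2X/def2-TZVP to ωB97M-V/def2-TZVP the cyclopropyl member's barrier moves by +0.3 kcal/mol and the acetyl(methyl)amino member's by +0.2 kcal/mol: the gap (the acetyl(methyl)amino member's barrier less the cyclopropyl member's) goes from +1.7 kcal/mol to +1.6 kcal/mol and so moves by 0.1 kcal/mol.

Over 178 counted pairs, made of 125 reactions of this class, the median size of a barrier's move is 0.3 kcal/mol, that of a gap's move 0.2 kcal/mol; 0.4 kcal/mol or less holds for eight of ten gaps; of the 123 pairs whose gap is called at M06-2X/def2-TZVP, the order is kept at ωB97M-V/def2-TZVP by 121, turned round by none and too close to call for 2; the count holds this pair too.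

With a further pair of the class in view, take the gap at M06-2X/def2-TZVP as the estimate of the gap at ωB97M-V/def2-TZVP, usually to within 0.4 kcal/mol; a barrier by itself moves by 0.3 kcal/mol in the median, more than a gap (0.2 kcal/mol) but less than twice as far; how true either level is lies outside these numbers.

Worked on this pair: a move of 0.1 kcal/mol, within the 0.4 kcal/mol that eight of ten keep; the pair's order holds: the cyclopropyl member has the lower barrier at M06-2X/def2-TZVP and at ωB97M-V/def2-TZVP.

How often such an estimate holds was counted on some computed cases of the class; for further cases it may hold less often.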